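`C[Si](C)(C)[C@H:2]1[CH:3]=[CH:8][O:1]1>>C[Si](C)(C)/[CH:2]=[CH:3]/[CH:8]=[O:1]`

`Fc1ccccc1[C@@H:2]1[CH:3]=[CH:8][O:1]1>>Fc1ccccc1/[CH:2]=[CH:3]/[CH:8]=[O:1]`

Read from left to right, both reactions drawn here are of one class: each is a four-electron ring opening of a 2H-oxete.

Both reactions have the same core: a four-membered ring of three carbon atoms and one oxygen atom, carrying one carbon-carbon double bond. In this ring, O1 is bonded to C2 and C8, C3 is bonded to C2, and C3 and C8 share the double bond. Each of C2, C3 and C8 carries one hydrogen atom. The drawn change is the same in both: O1-C2 breaks, no bond forms between atoms that were apart, and the ring opens to a chain. O1-C8 rises to a double bond, C3-C2 rises to a double bond, and C8-C3 drops to a single bond. The one group that differs stands on C2, an end of the breaking bond. In the trimethylsilyl member, C2 is joined to a silicon atom that bears three methyl groups. In the 2-fluorophenyl member, C2 is joined to a benzene ring whose fluorine atom stands on the ring carbon next to the point of attachment. Each product is an open-chain unsaturated aldehyde, with C8 as the aldehyde carbon, O1 as its oxygen, and a C3-C2 double bond drawn trans.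

The numbers compared are electronic energies in the gas phase; the geometries come from B3LYP-D3(BJ)/def2-SVP for both levels; either member's barrier starts from the reactant at its lowest located minimum; gaps of 1.0 kcal/mol or less are left uncalled. For the trimethylsilyl member the barrier at B3LYP/def2-SVP is 25.5 kcal/mol, for the 2-fluorophenyl member it is 19.1 kcal/mol: the two lie 6.4 kcal/mol apart, and the 2-fluorophenyl member has the lower barrier. At B3LYP-D3(BJ)/def2-SVP the barrier is 25.4 kcal/mol for the trimethylsilyl member and 19.1 kcal/mol for the 2-fluorophenyl member; between the two lies a gap of 6.3 kcal/mol, the 2-fluorophenyl member being the lower. From B3LYP/def2-SVP to B3LYP-D3(BJ)/def2-SVP the trimethylsilyl member's barrier moves by -0.1 kcal/mol and the 2-fluorophenyl member's by 0.0 kcal/mol; with its sign, as the 2-fluorophenyl member's barrier less the trimethylsilyl member's, the gap reads -6.4 kcal/mol and then -6.3 kcal/mol: a move of 0.1 kcal/mol. Among 368 counted pairs that 264 reactions of the class form, 0.5 kcal/mol is the median size of a barrier's move and 0.2 kcal/mol that of a gap's; eight of ten gaps move by 0.4 kcal/mol or less; 294 of the pairs have a gap that is called at B3LYP/def2-SVP: at B3LYP-D3(BJ)/def2-SVP the order is kept in 290 of these, turned round in none and too close to call in 4; the count holds this pair too. With a further pair of the class in view, what the gap is at B3LYP/def2-SVP serves as the estimate at B3LYP-D3(BJ)/def2-SVP, and 0.4 kcal/mol is what eight of ten keep within; a barrier by itself moves by 0.5 kcal/mol in the median, at least twice as far as a gap (0.2 kcal/mol); these numbers leave aside how near either level comes to the truth. For this pair the gap's move is 0.1 kcal/mol: within the 0.4 kcal/mol of eight in ten; the order of the two holds, with the 2-fluorophenyl member the lower at B3LYP/def2-SVP as at B3LYP-D3(BJ)/def2-SVP.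

How often such an estimate holds was counted on some computed cases of the class; for further cases it may hold less often.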